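How far along its path does the saddle point of this ring closure lie, and where does that place stand among the steps of its class?

At the reactant end of the path, before any bond has started to change, the reacting atoms still form an open chain, and the whole step as drawn is `c1ccc([C:9](=[O:4])[N-:3][N+:1]#[C:2]c2cccnc2)cc1>>c1ccc(-[c:9]2[o:4][c:2](-c3cccnc3)[n:1][n:3]2)cc1`. As drawn, from left to right, this step is a ring closure of an N-acyl nitrile imine to a 1,3,4-oxadiazole.

Read along the labels, the chain has five atoms: O4, C9, N3, N1, C2. O4 is the carbonyl oxygen, drawn with a double bond to C9. C9 is the carbonyl carbon, and it also carries a phenyl ring. N3 bears the negative formal charge and is joined by single bonds to C9 and to N1. N1 bears the positive formal charge and is drawn with a triple bond to C2. C2, at the other end of the chain, carries a pyridine ring, attached through the ring carbon meta to the pyridine nitrogen. N3 and N1 carry no substituent, and no hydrogen stands on any of the five atoms.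

The two ends of the chain are O4 and C2, so joining them closes a ring. C2-O4 is the new bond, and it is the one bond that forms. No bond breaks in this step. The other changes are changes of order. C2-N1 is drawn as a triple bond in the reactant and as a ring bond in the product, and its order goes down. C9-O4 is drawn as a double bond in the reactant and as a ring bond in the product, and its order goes down as well. N3-C9 is drawn as a single bond in the reactant and gains double-bond character in the product.

The product carries no formal charges. It holds a five-membered ring of one oxygen, two nitrogens and two carbons. In that ring O4 is bonded to C9 and to C2, N3 is bonded to C9, and N1 is bonded to C2. The phenyl ring stays on C9 and the pyridine ring stays on C2.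

Counted from the minimum at the reactant end of the path, the energies are electronic, at B3LYP-D3(BJ)/def2-SVP in the gas phase; how far a bond has come is measured by the share made of its change in Wiberg bond order from end to end of the path. 6.1 kcal/mol up to the saddle point, -32.2 kcal/mol from end to end of the path. At the saddle point C2-O4 measures 2.31 Å (bond order 0.21). There the forming bond has come 16% of its way; in its class, 44 steps computed alike, the median is 16% and eight of ten lie between 16% and 17%: this step lies at the lower edge of that span, within a point of its end. Cut in two at their median reaction energy, -31.9 kcal/mol, these steps stand so: the more downhill half has its saddle points at a median of 16%, the other half at 17%: within a point of each other: in this class the two halves do not part; this step is of the more downhill half. Three classes, computed alike and ordered by their median reaction energies, each with that median and, behind it, the median of how far the bonds have come at its saddle points: this step's class, 44 steps: -31.9 kcal/mol, 16%; a [4+2] cycloaddition of an alpha-oxoketene with a carbonyl compound to a 1,3-dioxin-4-one, 91 steps: -23.1 kcal/mol, 24%; a loss of dihydrogen from a cyclohexa-1,4-diene to an arene, 82 steps: -2.6 kcal/mol, 48%. In this step's class the bonds have come within one point of the class's median in eight of ten or more of the steps: so much to allow for on a next step of the class. On the same geometries the more reliable ωB97M-V/def2-TZVP gives this step a reaction energy of -41.3 kcal/mol. At ωB97M-V/def2-TZVP the median reaction energy for this step's class would be about -41 kcal/mol in place of -31.9 kcal/mol.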